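What can be read from the drawing alone, `CCC[C:4]1=[C:7](C)[N:5](C)[C:9](=[O:1])[C:8]1=O>>CCC[C:4](/[C:7](C)=[N:5]/C)=[C:8]=O.[C-:9]#[O+:1]`, and what has to wait for a calculation?

The forecaster thought of a single event in which a five-membered ring with two adjacent carbonyl groups would give up one of them. As drawn, from left to right, this step is a loss of carbon monoxide from a pyrrole-2,3-dione to an imidoylketene. The drawing settles the cast. The ring holds N5, C9, C8, C4 and C7. C9 carries O1, C8 carries the other carbonyl oxygen, N5 and C7 each carry a methyl group, and C4 carries a propyl chain. Two bonds break, N5-C9 and C9-C8, and both of them end at C9. In the open chain, N5-C7 rises to a double bond, C8-C4 rises to a double bond and C4-C7 drops to a single bond, while in the departing carbon monoxide C9-O1 rises to a triple bond.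

The drawing leaves open how far each breaking bond has stretched at the top of the path. The forecaster judged C9-C8 to be the weakest ring bond because it joined two carbonyl carbons. It expected that bond to be well stretched at the transition state. The forecaster reasoned that lone-pair donation from N5 into the C9 carbonyl would stiffen N5-C9. That bond was expected to be lengthened and still clearly bonding at the transition state.

How high should the climb be? The forecaster assumed that a ketene plus free carbon monoxide should lie above the cyclic reactant, and it guessed a barrier from that. Where on the path should the saddle point sit? The forecaster argued that both bonds would have to be largely broken before the ketene and the imine gained their stabilization. It concluded that the transition state would be central.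

Each of these claims needs a number. Does the path even pause on the way? The path runs in one stage.

What does C9-C8 measure along it? The calculation has C9-C8 at 1.57 Å at the reactant end of the path and then C9-C8 at 2.37 Å at the transition state. The forecast of 2.10 Å for C9-C8 is 0.27 Å shorter than the calculated value.

The ring bond to nitrogen needs the same check. The optimised structures have N5-C9 at 1.39 Å at the reactant end of the path and then N5-C9 at 2.11 Å at the transition state. The forecast of 1.75 Å for N5-C9 is 0.36 Å shorter than the calculated value.

A distance alone leaves open how much bonding remains, so bond orders have to be asked for. Here the bond orders are of Wiberg's kind, in the IAO basis and the charges are IAO charges, at B3LYP-D3(BJ)/def2-SVP. At C9, the bond order of N5-C9 at the transition state, 0.31, is larger than that of C9-C8, 0.19.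

What of the bonds that change elsewhere in the molecule? The saddle point carries N5-C7 with a bond order of 1.70 at the transition state, C8-C4 with a bond order of 1.51 and C4-C7 with a bond order of 1.13. The departing unit has C9-O1 with a bond order of 2.32.

How far has each breaking bond come on its own scale? N5-C9 stands at 74% of its change in bond order, and C9-C8 stands at 79% of its change in bond order. Taking the pair as one, the two breaking bonds have made 77% of their change in bond order on average. The blind forecast that the transition state would be central does not hold: the saddle point is late.

Where has the charge gone on the carbon that leaves? The calculation assigns 0.37 e on C9 at the reactant end of the path and then 0.15 e on C9 at the transition state. Its former neighbour in the ring carries 0.30 e on C8 at the reactant end of the path and then 0.44 e on C8 at the transition state.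

That leaves the energies, and a number there means nothing until its terms are fixed. For what comes next, the level is B3LYP-D3(BJ)/def2-TZVP//B3LYP-D3(BJ)/def2-SVP in the gas phase and the energies are given in electronic energy, unless something else is named; a barrier is counted from the reactant at its lowest located minimum. What does the whole change cost? The calculation arrives at a reaction energy of 34.6 kcal/mol in electronic energy between the separate, relaxed molecules of the two sides at B3LYP-D3(BJ)/def2-TZVP//B3LYP-D3(BJ)/def2-SVP in the gas phase.

How much does a surrounding medium change the climb? Going from the gas phase to the SMD (solvation model based on density) continuum model of toluene at B3LYP-D3(BJ)/def2-SVP, in electronic energy, raises the barrier, counted from the reactant at its lowest located minimum, by 4.1 kcal/mol. For the other medium, going from the gas phase to the SMD (solvation model based on density) continuum model of acetonitrile at B3LYP-D3(BJ)/def2-SVP, in electronic energy, raises the barrier, counted from the reactant at its lowest located minimum, by 6.4 kcal/mol.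

And how much of the height depends on the choice of method? With the saddle point and the minima on both sides kept as optimised at B3LYP-D3(BJ)/def2-SVP, the barrier in electronic energy above the reactant at its lowest located minimum in the gas phase comes to 51.9 kcal/mol at B3LYP-D3(BJ)/def2-SVP, 51.0 kcal/mol at M06-2X/6-31G(d), 60.2 kcal/mol at PBE0-D3(BJ)/def2-SVP, 55.1 kcal/mol at PBE0-D3(BJ)/def2-TZVP and 46.6 kcal/mol at B3LYP-D3(BJ)/def2-TZVP. The blind forecast of 35.0 kcal/mol for the barrier in electronic energy above the reactant at its lowest located minimum at B3LYP-D3(BJ)/def2-TZVP//B3LYP-D3(BJ)/def2-SVP in the gas phase lies 11.6 kcal/mol under the calculated value.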